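How close can somebody get to this barrier and this transition state just by looking at the two molecules?

Let us begin with what the forecaster could see, and what it could not. It had the two structures and it knew which bonds change. It had no number from the calculation, and it had to work from the drawing alone, as you would with a pencil.

Here is the reaction as drawn: `CS(=O)(=O)[N:5]=[N+:1]=[N-:6].CC(=O)O[CH:4]=[CH2:2]>>CC(=O)O[C@@H:4]1[N:5](S(C)(=O)=O)[N:1]=[N:6][CH2:2]1`.

As drawn, from left to right, this step is a 1,3-dipolar cycloaddition of an azide to an alkene.

Partner A is `CS(=O)(=O)[N:5]=[N+:1]=[N-:6]`, which bears N1, N5 and N6, and partner B is `[CH2:2]=[CH:4]OC(C)=O`, which bears C2 and C4.

Read the drawing with me before we go on. N5 carries the sulfonyl group. N5 is joined to N1, and N1 is joined to N6, which gives a chain of three nitrogens that ends at N6. In the other molecule the oxygen of the ester group sits on C4, and C2 is the methylene end of the double bond. Two bonds form, N5-C4 and N6-C2. The product ring has five atoms. In the drawn product N5-N1 drops to a single bond, and C4-C2 drops to a single bond as well.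

Now follow the forecaster's thinking. The forecaster reasoned that the acetoxy group on C4 would donate lone-pair density into the alkene, which would make C2 the nucleophilic end. It judged that the sulfonyl group on N5 would make the azide a good electron acceptor, with N6 as its most electrophilic site. The forecaster concluded that N6 and C2 should have the strongest overlap, so that N6-C2 should be the shorter forming bond at the transition state. It expected N5-C4 to be clearly longer, sitting between the sulfonylated nitrogen and the oxygen-bearing carbon. The forecaster reasoned that the neighbouring oxygen should stabilise the charge developing at C4.

The barrier came next in its thinking. The forecaster thought that losing the alkene and azide pi systems would cost energy, and it thought that the polarised interaction would lower the barrier. The forecaster expected a strongly exothermic step, since pi bonds would become sigma bonds and a ring would close. It reasoned that the transition state should therefore sit early on the path, with the forming bonds still long.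

Now we can turn to the calculation. The path has a single stage, and its saddle point carries a single imaginary frequency of 368i cm-1. At that saddle point the reacting atoms form a ring of five atoms.

Take the bond at the nitrogen that bears the sulfonyl group: the optimised structure has N5-C4 at 2.22 Å at the transition state. The forecast of 2.40 Å for N5-C4 came out 0.18 Å too long.

At the methylene end, the same structure has N6-C2 at 2.07 Å. The forecast of 2.05 Å for N6-C2 came out 0.02 Å too short, which counts as a hit.

For scale, the finished ring has N5-C4 at 1.46 Å at the product end of the path and N6-C2 at 1.47 Å.

What moves along the imaginary mode? Of the stretching of the two forming bonds in the imaginary mode, N6-C2 makes up 68%, and of the stretching of the two forming bonds in the imaginary mode, N5-C4 makes up 32%.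

Lengths are one measure of where the saddle point lies, and we can add a second. For that second measure, charges are IAO charges and bond orders are Wiberg bond orders in the IAO basis, at B3LYP-D3(BJ)/def2-SVP. The saddle point has N5-C4 with a bond order of 0.27 at the transition state and N6-C2 with a bond order of 0.41. Among the bonds already present in the two molecules, it has N5-N1 with a bond order of 1.37, C4-C2 with a bond order of 1.51 and N1-N6 with a bond order of 2.09.

N5-C4 has covered 28% of the way to its product bond order, and N6-C2 has covered 40% of the way to its product bond order. On average the two forming bonds stand at 34% of their change in bond order. The blind forecast that the transition state would be early holds: this is an early transition state.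

Energies come last, and a convention has to be settled for them. Here, unless something else is named, barriers are counted from the separated molecules and given in electronic energy, in the gas phase, at ωB97X-D/def2-TZVP//B3LYP-D3(BJ)/def2-SVP.

Start with the frontier orbitals of the separate molecules. Partner A has the HOMO of partner A at -8.2 eV at B3LYP-D3(BJ)/def2-SVP and the LUMO of partner A at -2.1 eV at B3LYP-D3(BJ)/def2-SVP. Partner B has the HOMO of partner B at -7.0 eV at B3LYP-D3(BJ)/def2-SVP and the LUMO of partner B at -0.5 eV at B3LYP-D3(BJ)/def2-SVP. The gap from the HOMO of partner B to the LUMO of partner A at B3LYP-D3(BJ)/def2-SVP, 4.9 eV, is smaller than the gap from the HOMO of partner A to the LUMO of partner B at B3LYP-D3(BJ)/def2-SVP, 7.8 eV.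

Now look at the two ends of the step. Between the molecules on the left of the drawing and the ring on the right, the calculation gives a reaction energy of -27.9 kcal/mol at ωB97X-D/def2-TZVP//B3LYP-D3(BJ)/def2-SVP in the gas phase, in electronic energy, between the separate, relaxed molecules of the two sides.

That leaves your question about the height of the pass. The climb to the saddle point comes out as a 22.5 kcal/mol barrier at ωB97X-D/def2-TZVP//B3LYP-D3(BJ)/def2-SVP in the gas phase, in electronic energy, above the separated molecules. The blind forecast of 15.0 kcal/mol for the barrier in electronic energy above the separated molecules at ωB97X-D/def2-TZVP//B3LYP-D3(BJ)/def2-SVP in the gas phase came out 7.5 kcal/mol too low.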